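Start with what the drawing alone shows: `N#CC[N:5]=[N+:6]=[N-:9].CC(C)[C:8]1=[CH:1]CCC1>>CC(C)[C@:8]12CCC[C@H:1]1[N:9]=[N:6][N:5]2CC#N`. N5 carries the cyanomethyl group, and N9 is the bare end of the azide. C8 carries the isopropyl group and C1 bears one hydrogen, and both belong to a ring of five carbons. The drawing demands two new bonds, N5-C8 and N9-C1, while the C8-C1 double bond drops to a single bond and N5-N6 drops to a single bond as well. The step drawn here, read from left to right, is a 1,3-dipolar cycloaddition of an azide to an alkene.

What has to be known next is the price of this step, and the structures alone can offer only an expectation. The forecaster expected the isopropyl group on C8 to raise the barrier above that of a terminal alkene. The forecaster judged the pairing of N5 with the substituted carbon C8 to be unfavourable. The cyanomethyl group on N5 should help the azide interact with an electron-rich alkene. The forecaster thought the five-membered ring would lower the barrier slightly. For the balance of the step, the forecaster reasoned that two pi bonds would become two sigma bonds and that energy would be released. It also expected the fused bicyclic product to give back part of that gain.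

A sceptic first asks what any figure refers to. Energies are given in electronic energy at ωB97M-V/def2-TZVP//B3LYP-D3(BJ)/def2-SVP in the gas phase and a barrier is counted from the separated molecules, unless something else is named.

How high, then, is the saddle point? The calculation gives a barrier of 15.8 kcal/mol at ωB97M-V/def2-TZVP//B3LYP-D3(BJ)/def2-SVP in the gas phase, in electronic energy, above the separated molecules. For that height, the blind forecast of 26.5 kcal/mol for the barrier in electronic energy above the separated molecules at ωB97M-V/def2-TZVP//B3LYP-D3(BJ)/def2-SVP in the gas phase was 10.7 kcal/mol too high.

Is this figure tied to one level? Here the geometries stay and the energy evaluation changes. With the saddle point and the minima on both sides kept as optimised at B3LYP-D3(BJ)/def2-SVP, the barrier in electronic energy above the separated molecules in the gas phase comes to 8.9 kcal/mol at B3LYP-D3(BJ)/def2-SVP, 14.5 kcal/mol at M06-2X/6-311+G(d,p), 13.1 kcal/mol at M06-2X/6-31G(d), 13.2 kcal/mol at ωB97X-D/def2-SVP and 15.8 kcal/mol at ωB97M-V/def2-TZVP.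

How far does each figure stand from the level that made the geometries? With B3LYP-D3(BJ)/def2-SVP as the reference, M06-2X/6-311+G(d,p)//B3LYP-D3(BJ)/def2-SVP gives a barrier, counted from the separated molecules, that is 5.6 kcal/mol higher, in electronic energy in the gas phase. The smaller basis set of the same family comes next: with B3LYP-D3(BJ)/def2-SVP as the reference, M06-2X/6-31G(d)//B3LYP-D3(BJ)/def2-SVP gives a barrier, counted from the separated molecules, that is 4.2 kcal/mol higher, in electronic energy in the gas phase. The third comparison reads across to another functional: with B3LYP-D3(BJ)/def2-SVP as the reference, ωB97X-D/def2-SVP//B3LYP-D3(BJ)/def2-SVP gives a barrier, counted from the separated molecules, that is 4.3 kcal/mol higher, in electronic energy in the gas phase.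

Where does the step lead? The step ends with a reaction energy of -35.9 kcal/mol at ωB97M-V/def2-TZVP//B3LYP-D3(BJ)/def2-SVP in the gas phase, in electronic energy, between the separate, relaxed molecules of the two sides. The blind forecast of -21.0 kcal/mol for the reaction energy in electronic energy between the separate, relaxed molecules of the two sides at ωB97M-V/def2-TZVP//B3LYP-D3(BJ)/def2-SVP in the gas phase was 14.9 kcal/mol too high. The path closes with a reaction energy of -30.1 kcal/mol at ωB97M-V/def2-TZVP//B3LYP-D3(BJ)/def2-SVP in the gas phase, in electronic energy, between the minima at the two ends of the path. The same path shows a reaction energy of -26.0 kcal/mol at B3LYP-D3(BJ)/def2-SVP in the gas phase, in electronic energy, between the minima at the two ends of the path.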